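Two groups carry the reacting atoms in `O=C(NC[C:8](O)=[CH2:3])[CH:2]=O>>O=C1NC[C:8](O)([CH3:3])[C:2]1=O`: an enol and an aldehyde, at the two ends of one open chain. The steps of one class all share one pattern of changing bonds between the same elements; in this step a carbon-carbon bond forms, a carbon-hydrogen bond forms, a carbon-hydrogen bond breaks and a carbon-carbon double bond becomes a single bond; the members are steps that start from one molecule, taken from a public data set and computed anew. For the class it counts which bonds change and which of them share an atom, nothing else in the molecule; no member has more than 9 non-hydrogen atoms.

In the reactant, C8 is the enol carbon that bears the hydroxyl group. It is doubly bonded to the terminal methylene carbon C3, and its remaining bond goes to a methylene group on the amide nitrogen. C2 is the aldehyde carbon: it carries H2 and its carbonyl oxygen, and it is joined directly to the amide carbonyl carbon. Three atoms lie between C8 and C2 along the chain: the methylene carbon, the nitrogen, which bears one hydrogen, and the amide carbonyl carbon. H2 passes from C2 to C3, so the C2-H2 bond breaks and the C3-H2 bond forms. In the same step the C8-C2 bond forms and C8-C3 drops to a single bond. At the saddle point the reacting atoms C2, H2, C3 and C8 form a ring of four atoms. The product holds a new five-membered lactam ring, closed by C8-C2. C8 now bears the hydroxyl group and C3 as a methyl group, and C2 is a ketone carbon.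

Barriers from the minimum at the reactant end of the path, in electronic energy, in the gas phase, on geometries optimised at B3LYP-D3(BJ)/def2-SVP. -0.8 kcal/mol: by so much this step's barrier moves from M06-2X/def2-TZVP, 53.2 kcal/mol, to ωB97M-V/def2-TZVP, 52.4 kcal/mol. In its class, 53 steps computed alike, the same change comes to -0.5 kcal/mol in the median and to between -2.0 kcal/mol and +0.8 kcal/mol in eight of ten: this step lies inside that span. A small median move, -0.5 kcal/mol: the allowance is what to mind; the barrier at ωB97M-V/def2-TZVP of a next step computed alike is estimated by its barrier at M06-2X/def2-TZVP with the class's median added, give or take 1.5 kcal/mol: of the steps counted, eight of ten or more bear that out. With nothing added this step's barriers at M06-2X/def2-TZVP and at ωB97M-V/def2-TZVP lie 0.8 kcal/mol apart; with the median added the sum reads 52.7 kcal/mol and misses by 0.3 kcal/mol: within the allowance. This step is one of the 53 steps counted.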